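`C[C:9]1(C)[O:3][CH:7]=[C:4]1C1CCC1>>C[C:9](C)=[C:4](C1CCC1)[CH:7]=[O:3]`

`C[C:9]1(C)[O:3][CH:7]=[C:4]1C(=O)C(F)(F)F>>C[C:9](C)=[C:4](C(=O)C(F)(F)F)[CH:7]=[O:3]`

Each of the two reactions drawn here, read from left to right, is a four-electron ring opening of a 2H-oxete.

The two reactants differ at C4 alone: the cyclobutyl member bears a cyclobutyl group there, and the trifluoroacetyl member bears a trifluoroacetyl group, attached through its carbonyl carbon. Everything else is common to both. Each reactant contains a four-membered ring of one oxygen and three carbons. Going round that ring, O3 is bonded to C7, C7 is doubly bonded to C4, C4 is bonded to C9, and C9 is bonded back to O3. C7 carries one hydrogen, and C9 carries two methyl groups. In both reactions O3-C9 breaks, no new bond forms, and the ring opens. O3-C7 rises to a double bond, C4-C9 rises to a double bond, and C7-C4 drops to a single bond. The changed group stands on C4, directly next to C9, an end of the breaking bond; C4 itself is an end of both C4-C9 and C7-C4, and the bond that joins the group to C4 stays as drawn. Each product is an aldehyde, with C7 as its carbonyl carbon and O3 as its oxygen. Its C4-C9 double bond carries two methyl groups on C9, and C7 and the changed group on C4.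

The barriers are given in electronic energy, in the gas phase; two barriers that lie 1.0 kcal/mol or less apart count as too close to call; either member's barrier starts from the reactant at its lowest located minimum; both levels use one set of geometries, optimised at B3LYP-D3(BJ)/def2-SVP.

At B3LYP/def2-SVP the barrier is 27.2 kcal/mol for the cyclobutyl member and 20.0 kcal/mol for the trifluoroacetyl member: the two lie 7.2 kcal/mol apart, and the trifluoroacetyl member has the lower barrier.

The cyclobutyl member comes to a barrier of 26.4 kcal/mol at B3LYP-D3(BJ)/def2-SVP, the trifluoroacetyl member to one of 18.9 kcal/mol; the gap is 7.5 kcal/mol, and the lower barrier is the trifluoroacetyl member's.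

Set against B3LYP/def2-SVP, B3LYP-D3(BJ)/def2-SVP moves the cyclobutyl member's barrier by -0.8 kcal/mol and the trifluoroacetyl member's by -1.1 kcal/mol; with its sign, as the trifluoroacetyl member's barrier less the cyclobutyl member's, the gap reads -7.2 kcal/mol and then -7.5 kcal/mol: a move of 0.3 kcal/mol.

Over 368 counted pairs, made of 264 reactions of this class, the sizes of the moves have these medians: 0.5 kcal/mol for a barrier, 0.2 kcal/mol for a gap; for eight of ten gaps the move is 0.4 kcal/mol or less; of the 294 pairs whose gap is called at B3LYP/def2-SVP, the order at B3LYP-D3(BJ)/def2-SVP is the same in 290, the reverse in none and too close to call in 4; this pair is among those counted.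

With a further pair of the class in view, the gap at B3LYP-D3(BJ)/def2-SVP is usually found within 0.4 kcal/mol of the gap at B3LYP/def2-SVP; the barriers themselves move at least twice as far: 0.5 kcal/mol in the median against 0.2 kcal/mol; how true either level is lies outside these numbers.

Worked on this pair: a move of 0.3 kcal/mol, within the allowance of 0.4 kcal/mol; and the order stands: the lower barrier is the trifluoroacetyl member's at B3LYP/def2-SVP and at B3LYP-D3(BJ)/def2-SVP.

How often such an estimate holds was counted on some computed cases of the class; for further cases it may hold less often.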